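The five-membered ring of `CC(C)O[C:9]1=[CH:7][C:10](=[O:1])[C:8](=[O:5])[O:6]1` is built from C9, C7, C10, C8 and O6, and the isopropoxy group sits on C9, next to the ring oxygen O6. C7 carries the one hydrogen of the ring. The adjacent ring atoms C10 and C8 are both carbonyl carbons, bearing O1 and O5 respectively, and O6 links C8 back to C9. With the reacting atoms labelled, the reaction as drawn is `CC(C)O[C:9]1=[CH:7][C:10](=[O:1])[C:8](=[O:5])[O:6]1>>CC(C)O[C:9]([CH:7]=[C:10]=[O:1])=[O:6].[C-:8]#[O+:5]`. As drawn, from left to right, this step is a loss of carbon monoxide from a furan-2,3-dione to an alpha-oxoketene.

C8 has three neighbours in the reactant: O6 and C10 in the ring, and O5 outside it. Both of its ring bonds are lost in this reaction: O6-C8 breaks, and C8-C10 breaks. These are the two bonds that break, and the five-membered ring opens as a result. No bond forms between atoms that were unconnected in the reactant. C8 departs with O5 as `[C-:8]#[O+:5]`, in which C8-O5 is drawn as a triple bond, whereas the reactant has a carbon-oxygen double bond at this position. Four of the five ring atoms remain in the open chain `CC(C)O[C:9](=[O:6])[CH:7]=[C:10]=[O:1]`. In that chain, O6-C9 rises to a double bond, C7-C9 drops to a single bond, and C10-C7 rises to a double bond. C9 is now the carbonyl carbon of an isopropyl ester, with O6 as its carbonyl oxygen and the isopropoxy group still attached. C7 retains its hydrogen and links the ester carbon to C10. C10 has lost its bond to C8 and now bears only C7 and O1, which makes it the central carbon of the ketene unit.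

Both barriers count from the reactant at its lowest located minimum, at B3LYP-D3(BJ)/def2-SVP, with geometries and harmonic frequencies of that level, as an ideal gas at 298.15 K and 1 atm; in this class one molecule passes through the saddle point. From electronic to Gibbs free energy a barrier adds three changes: zero-point energy, thermal enthalpy, and entropy times minus the temperature. This reaction's barrier: 18.2 kcal/mol in electronic energy, 15.0 kcal/mol in free energy; the correction is -3.2 kcal/mol. By itself the entropy term is -1.4 kcal/mol: on one molecule's way to the saddle point, translation and nearly all rotation stay as they were. In the 313 reactions counted for this class the median correction is -4.0 kcal/mol, four in five from -4.5 kcal/mol to -3.2 kcal/mol; here it lies at the upper end of that range. What to try on a further reaction of the class: take off 4.0 kcal/mol, allow a margin of 0.8 kcal/mol; at least four cases in five stayed inside that. Here: 14.2 kcal/mol with the median correction, 15.0 kcal/mol by the calculation: 0.8 kcal/mol apart, inside the margin.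

How often such an estimate holds was counted on some computed cases of the class; for further cases it may hold less often.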